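On the drawing `COC(=O)[C:8](C#N)=[N+:2]=[N-:4].CO/[CH:7]=[CH:6]/C>>COC(=O)[C@@:8]1(C#N)[N:2]=[N:4][C@@H:7](OC)[C@@H:6]1C`, C8 carries an ester group and a cyano group next to N2 and N4, C7 carries a methoxy group, and C6 carries a methyl group. The step drawn here, read from left to right, is a 1,3-dipolar cycloaddition of a diazo compound to an alkene. The left side holds two molecules. One is the diazo compound: C8 is doubly bonded to N2 and N2 is doubly bonded to N4, with a formal plus charge on N2 and a formal minus charge on N4. The other is the alkene, a double bond between C7 and C6 with one hydrogen on each carbon and the methoxy and methyl groups trans across it. The right side holds one molecule, a five-membered ring of C8, N2, N4, C7 and C6. Two bonds form: C8-C6 closes one side of the ring and N4-C7 closes the other. No drawn bond breaks. C8-N2 drops to a single bond, and C6-C7 drops to a single bond. In the ring, N2 and N4 are doubly bonded and carry no formal charges. C8, C7 and C6 are drawn as stereocentres in the product, each with its configuration specified. Reaction energies are differences between the separate, relaxed molecules of the two sides; the comparison is of electronic energies in the gas phase; only the level of the energy changes: the geometries are those of B3LYP-D3(BJ)/def2-SVP. This step's reaction energy is -22.4 kcal/mol at B3LYP-D3(BJ)/def2-SVP and -18.0 kcal/mol at B3LYP-D3(BJ)/def2-TZVP: the reaction energy shifts by +4.4 kcal/mol. Over 719 counted steps of this class, the same change of level shifts the reaction energy by +4.7 kcal/mol in the median, by +3.8 kcal/mol to +6.3 kcal/mol in eight of ten; this step is among those counted and lies inside that span. Given a further step of the class, add 4.7 kcal/mol to the value at B3LYP-D3(BJ)/def2-SVP, and the result estimates its reaction energy at B3LYP-D3(BJ)/def2-TZVP, give or take 1.6 kcal/mol (how far the span above reaches from its median); the margin tells how well the one level can stand in for the other in this class, not how accurate either is. For this step the rule yields -22.4 kcal/mol plus 4.7 kcal/mol, that is -17.7 kcal/mol; at B3LYP-D3(BJ)/def2-TZVP the calculation gives -18.0 kcal/mol, 0.3 kcal/mol away, inside the margin. For steps of this kind the more reliable ωB97M-V/def2-TZVP puts the reaction energy about 11 kcal/mol lower than B3LYP-D3(BJ)/def2-TZVP does, which would make it about -29 kcal/mol for this step.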